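Two bonds have to be made in `[CH:6]#[N+:4][CH2-:1].CC(C)(C)O/[CH:2]=[CH:9]\C>>CC(C)(C)O[C@@H:2]1[CH:6]=[N:4][CH2:1][C@@H:9]1C`, and you can read them straight off the labels: C6-C2 and C1-C9. Does anything have to be broken? No bond goes outright, but C2-C9 drops to a single bond and N4-C6 drops from a triple to a double bond. Trace the new connections round and you reach a five-membered ring of C2, C6, N4, C1 and C9, with the tert-butoxy group on C2 and the methyl group on C9. Which end meets which carbon? C6, the end carrying one hydrogen, is joined to C2, the carbon bearing oxygen. C1, the methylene end, is joined to C9.

The step drawn here, read from left to right, is a 1,3-dipolar cycloaddition of a nitrile ylide to an alkene.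

You now have two open questions. How high is the barrier on the way to that ring? And how far does that number differ from one level to another? The saddle point and the minima on both sides were optimised at B3LYP-D3(BJ)/def2-SVP, and every other level you will meet here is a single point on those geometries. For the numbers that come, the level is B3LYP-D3(BJ)/def2-SVP in the gas phase, the energies are given in electronic energy and a barrier is counted from the separated molecules, unless something else is named.

Start at the geometry's own level, where the step has an 8.7 kcal/mol barrier in electronic energy above the separated molecules at B3LYP-D3(BJ)/def2-SVP in the gas phase. What do the same structures give with the dispersion term left out? The calculation has a 15.8 kcal/mol barrier in electronic energy above the separated molecules at B3LYP/def2-SVP//B3LYP-D3(BJ)/def2-SVP in the gas phase. And with the dispersion term kept and the other basis set in place? Here the step has a 10.5 kcal/mol barrier in electronic energy above the separated molecules at B3LYP-D3(BJ)/def2-TZVP//B3LYP-D3(BJ)/def2-SVP in the gas phase.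

Now turn to the two ends of the path. Between them the geometry's own level places a -65.2 kcal/mol reaction energy in electronic energy between the separate, relaxed molecules of the two sides at B3LYP-D3(BJ)/def2-SVP in the gas phase. Leaving out the dispersion term, you get a -57.8 kcal/mol reaction energy in electronic energy between the separate, relaxed molecules of the two sides at B3LYP/def2-SVP//B3LYP-D3(BJ)/def2-SVP in the gas phase. With the other basis set, you get a -60.7 kcal/mol reaction energy in electronic energy between the separate, relaxed molecules of the two sides at B3LYP-D3(BJ)/def2-TZVP//B3LYP-D3(BJ)/def2-SVP in the gas phase.

What, then, is each shift of the barrier? Take the dispersion term to begin with: at B3LYP-D3(BJ)/def2-SVP, in electronic energy, the D3(BJ) dispersion term lowers the barrier, counted from the separated molecules, by 7.1 kcal/mol. Then comes the basis set: with B3LYP-D3(BJ)/def2-SVP as the reference, B3LYP-D3(BJ)/def2-TZVP//B3LYP-D3(BJ)/def2-SVP gives a barrier, counted from the separated molecules, that is 1.8 kcal/mol higher, in electronic energy in the gas phase. Outside that comparison, ωB97M-V/def2-TZVP, which benchmarks usually find more accurate, gives this step a reaction energy of -72.2 kcal/mol on the same geometries. ωB97M-V/def2-TZVP also gives this step a barrier of 11.7 kcal/mol, though there it is not clearly the better level.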